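The forecaster could see two drawn molecules, the list of bonds that change, and the question put to it. It could see no energy, no distance and no bond order from any calculation.

What do the drawings hold? To name the molecules, partner A is `[O-:6][N+:2]#[C:5]Cl`, which bears N2, C5 and O6, and partner B is `O=C1CC[CH:1]=[C:7]1Br`, which bears C1 and C7. In partner A a chlorine sits on C5, C5 is triply bonded to N2, and N2 carries O6 with its formal negative charge. In partner B the atoms C1 and C7 share the double bond of a five-membered ring ketone. C7 bears the bromine and stands next to the carbonyl carbon. C1 stands one position further out. C5-C7 forms and O6-C1 forms, so a second five-membered ring is fused onto the ring of partner B.

How would the barrier be estimated from that alone? The forecaster reasoned that the carbonyl group should make the double bond more willing than that of a plain alkene. It expected the bromine on C7 to raise the cost of making the bond to that carbon, which should offset part of the help. The forecaster thought that the chlorine on C5 would make partner A more electrophilic, and that two electrophilic partners should be a somewhat mismatched pair. The forecaster concluded that the barrier should not be very low.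

What of the geometry? The forecaster mistook C5 for the more nucleophilic end of partner A, though in a nitrile oxide that end is the oxygen. It expected C5-C7 to be the shorter of the two forming bonds at the saddle point, with O6-C1 expected to be longer. The forecaster judged that both new bonds would still stand well away from their final lengths and that the product should be stable, so it expected an early transition state.

Now to the calculation, beginning with the geometry. The five reacting atoms close a ring at the saddle point, which has a single imaginary frequency of 406i cm-1. The carbon-carbon contact comes out as a C5-C7 distance of 2.26 Å at the transition state, against a C5-C7 distance of 1.51 Å at the product end of the path. On this length, the blind forecast of 2.20 Å for C5-C7 at the transition state is 0.06 Å shorter than the calculated value and counts as a hit.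

The next contact to ask about is the one to oxygen. The optimised structure has an O6-C1 distance of 2.24 Å, against an O6-C1 distance of 1.45 Å at the product end of the path. The blind forecast of 2.50 Å for O6-C1 at the transition state is 0.26 Å longer than the calculated value.

How far have the two bonds come? A word on terms: by bond order is meant the Wiberg bond order in the IAO basis, by charge the IAO charge, at B3LYP-D3(BJ)/def2-SVP. By that count C5-C7 has made 25% of its change in bond order at the transition state, and O6-C1 has made 27% of its change in bond order. Seen across both bonds, on average the two forming bonds stand at 26% of their change in bond order. As to the position of the saddle point along the path, the blind forecast that the transition state would be early holds: the transition state is early.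

How high is the climb? The convention comes before any energy: what follows is electronic energy at ωB97M-V/def2-TZVP on geometries from B3LYP-D3(BJ)/def2-SVP in the gas phase wherever nothing else is named, with each barrier counted from the complex of the two partners. Several functionals were tried on the same geometries. One of them yields a 13.6 kcal/mol barrier in electronic energy above the complex of the two partners at PBE0-D3(BJ)/def2-TZVP//B3LYP-D3(BJ)/def2-SVP in the gas phase. Another shows a 19.6 kcal/mol barrier in electronic energy above the complex of the two partners at M06-2X/def2-TZVP//B3LYP-D3(BJ)/def2-SVP in the gas phase. The reference level of this account leaves a 15.9 kcal/mol barrier in electronic energy above the complex of the two partners at ωB97M-V/def2-TZVP//B3LYP-D3(BJ)/def2-SVP in the gas phase. For the height itself, the blind forecast of 12.0 kcal/mol for the barrier in electronic energy above the complex of the two partners at ωB97M-V/def2-TZVP//B3LYP-D3(BJ)/def2-SVP in the gas phase lies 3.9 kcal/mol under the calculated value.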